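Silicon and an acetyl group share one nitrogen in this reactant: `CCC[Si:2](C)(C)[N:1](C)[C:6](C)=[O:3]>>CCC[Si:2](C)(C)[O:3]/[C:6](C)=[N:1]/C`. The step drawn here, read from left to right, is a 1,3-shift of a silyl group from nitrogen to oxygen. On the left, N1 carries three groups: the silyl group through Si2, a methyl group, and the carbonyl carbon C6. Besides N1, Si2 holds a propyl chain and two methyl groups. C6 bears a methyl group and a double bond to O3, and O3 is terminal, with no bond to anything but C6. N1 and O3 are both bonded to C6, so the atom that gives up silicon and the atom that takes it up sit on the same carbon. At silicon, Si2-N1 breaks and Si2-O3 forms. N1-C6 rises to a double bond and C6-O3 drops to a single bond. The product is a silyl imidate, with O3 now bearing silicon and C6, and N1 bonded to C6 and its methyl group alone. The geometries come from B3LYP-D3(BJ)/def2-SVP; the barriers, electronic energies in the gas phase, count from the reactant at its lowest located minimum. This step's barrier is 18.5 kcal/mol at B3LYP-D3(BJ)/def2-SVP and 17.9 kcal/mol at B3LYP-D3(BJ)/def2-TZVP: it moves by -0.6 kcal/mol. Over 185 steps of the class, computed alike, that change has a median of -0.5 kcal/mol; its middle eight tenths run from -0.9 kcal/mol to -0.2 kcal/mol: this step lies inside that span. For a next step computed alike expect the barrier at B3LYP-D3(BJ)/def2-TZVP within 0.4 kcal/mol of its barrier at B3LYP-D3(BJ)/def2-SVP plus the class's median: eight of ten or more of the counted steps lay inside. Taken as it is, this step's barrier at B3LYP-D3(BJ)/def2-SVP misses the one at B3LYP-D3(BJ)/def2-TZVP by 0.6 kcal/mol; with the median added it reads 18.0 kcal/mol and misses by 0.1 kcal/mol: within the allowance. The 185 steps counted include this step.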